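Which bonds have to be made and broken in `Fc1cc(F)cc(C[C:1]#[CH:9])c1.C[S:4][OH:6]>>C[S@:4]([C:1](Cc1cc(F)cc(F)c1)=[CH2:9])=[O:6]`?

C9-H6 and C1-S4 have to be made, and O6-H6 has to be broken. As drawn, from left to right, this step is a syn addition of a sulfenic acid to an alkyne over five centres, giving the vinyl sulfoxide. Start with the left side, which holds two molecules. The first, `[CH:9]#[C:1]Cc1cc(F)cc(F)c1`, is a terminal alkyne: C9 carries one hydrogen and a triple bond to C1, and C1 carries a methylene group attached to a benzene ring. That ring bears two fluorine atoms, each meta to the methylene group. The second, `C[S:4][OH:6]`, is the sulfenic acid: S4 carries a methyl group and O6, and O6 carries H6. The right side holds one molecule, `[CH2:9]=[C:1](Cc1cc(F)cc(F)c1)[S@@:4](C)=[O:6]`. In it H6 passes from O6 to C9, which is now a methylene end with two hydrogens. C1 carries the benzylic methylene group, and C9-C1 is drawn as a double bond. S4 carries the methyl group, C1 and O6, with the sulfur-oxygen bond drawn double, and the drawing gives this sulfur a defined configuration.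

A reaction energy is the difference between the separate, relaxed molecules of the two sides; the comparison is of electronic energies in the gas phase; one set of geometries, optimised at B3LYP-D3(BJ)/def2-SVP, serves both levels. At M06-2X/def2-TZVP this step's reaction energy is -28.3 kcal/mol; at ωB97M-V/def2-TZVP it is -31.4 kcal/mol: a shift of -3.1 kcal/mol. Among the 289 steps counted for this class, shifts run from -3.4 kcal/mol to -2.6 kcal/mol in eight cases of ten, with a median of -2.9 kcal/mol; this step, one of those counted, lies inside that span. For a further step in this class, the reaction energy at ωB97M-V/def2-TZVP is estimated as the one at M06-2X/def2-TZVP less 2.9 kcal/mol; 0.5 kcal/mol is the margin (how far that span reaches from its median); what the margin covers is the shift's spread among the counted steps, not the error of either level. Worked on this step, -28.3 kcal/mol less 2.9 kcal/mol makes -31.2 kcal/mol; the value computed at ωB97M-V/def2-TZVP is -31.4 kcal/mol; the two values lie 0.2 kcal/mol apart, inside the margin.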